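In `FC(F)(F)[C:4]#[N+:2][O-:3].COC[C:5]#[CH:8]>>COC[c:5]1[o:3][n:2][c:4](C(F)(F)F)[cH:8]1`, the bonds to be made are C4-C8 and O3-C5. C4 carries the trifluoromethyl group, C5 carries the methoxymethyl group, and C8 carries a hydrogen. Nothing on the drawing breaks: C4-N2 and C8-C5, triple in the reactants, stand as ring bonds in the product. That product ring runs through O3, N2, C4, C8 and C5, five atoms in all.

As drawn, from left to right, this step is a 1,3-dipolar cycloaddition of a nitrile oxide to an alkyne.

The saddle point and the minima on both sides were optimised at B3LYP-D3(BJ)/def2-SVP. At the saddle point the reacting atoms C4, N2, O3, C5 and C8 form a ring. Every other level here is a single point on those geometries. Two questions stand open: how high is the barrier at the geometry's own level, and how far does the number differ at the others?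

The setting, unless another is named: electronic energy, B3LYP-D3(BJ)/def2-SVP, the gas phase, with a barrier measured from the separated molecules. For this step, the calculation finds a 6.5 kcal/mol barrier in electronic energy above the separated molecules at B3LYP-D3(BJ)/def2-SVP in the gas phase. Between the two sides of the reaction lies a -88.8 kcal/mol reaction energy in electronic energy between the separate, relaxed molecules of the two sides at B3LYP-D3(BJ)/def2-SVP in the gas phase.

The other levels come one functional after another, and within a functional one basis set after another. What does the same saddle point give at the next level? A single point yields an 11.3 kcal/mol barrier in electronic energy above the separated molecules at B3LYP/def2-SVP//B3LYP-D3(BJ)/def2-SVP in the gas phase. For the two sides of the reaction, the companion figure is a -83.7 kcal/mol reaction energy in electronic energy between the separate, relaxed molecules of the two sides at B3LYP/def2-SVP//B3LYP-D3(BJ)/def2-SVP in the gas phase.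

What part does the dispersion term play in the barrier? At B3LYP-D3(BJ)/def2-SVP, in electronic energy, the D3(BJ) dispersion term lowers the barrier, counted from the separated molecules, by 4.8 kcal/mol.

Now a new functional, starting with the first of its two basis sets. Here the saddle point stands at an 11.4 kcal/mol barrier in electronic energy above the separated molecules at M06-2X/6-311+G(d,p)//B3LYP-D3(BJ)/def2-SVP in the gas phase. The two sides of the reaction are separated by a -91.0 kcal/mol reaction energy in electronic energy between the separate, relaxed molecules of the two sides at M06-2X/6-311+G(d,p)//B3LYP-D3(BJ)/def2-SVP in the gas phase. How large is the shift against the geometry's own level? With B3LYP-D3(BJ)/def2-SVP as the reference, M06-2X/6-311+G(d,p)//B3LYP-D3(BJ)/def2-SVP gives a barrier, counted from the separated molecules, that is 4.9 kcal/mol higher, in electronic energy in the gas phase.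

And with the second basis set? These single points give a 13.3 kcal/mol barrier in electronic energy above the separated molecules at M06-2X/def2-TZVP//B3LYP-D3(BJ)/def2-SVP in the gas phase. Alongside it comes a -89.0 kcal/mol reaction energy in electronic energy between the separate, relaxed molecules of the two sides at M06-2X/def2-TZVP//B3LYP-D3(BJ)/def2-SVP in the gas phase. Against the same reference, the shift is this: with B3LYP-D3(BJ)/def2-SVP as the reference, M06-2X/def2-TZVP//B3LYP-D3(BJ)/def2-SVP gives a barrier, counted from the separated molecules, that is 6.8 kcal/mol higher, in electronic energy in the gas phase.

One level remains. Its single points give an 11.1 kcal/mol barrier in electronic energy above the separated molecules at ωB97M-V/def2-TZVP//B3LYP-D3(BJ)/def2-SVP in the gas phase. For the whole reaction they give a -92.6 kcal/mol reaction energy in electronic energy between the separate, relaxed molecules of the two sides at ωB97M-V/def2-TZVP//B3LYP-D3(BJ)/def2-SVP in the gas phase. What is the shift here? With B3LYP-D3(BJ)/def2-SVP as the reference, ωB97M-V/def2-TZVP//B3LYP-D3(BJ)/def2-SVP gives a barrier, counted from the separated molecules, that is 4.6 kcal/mol higher, in electronic energy in the gas phase.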